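`C=CC[N+:3](=[CH2:7])[O-:2].C=CC[CH:6]=[CH2:1]`

An allyl group sits on the nitrogen N3 of the left-hand molecule and another on C6 of the right-hand one in `C=CC[N+:3](=[CH2:7])[O-:2].C=CC[CH:6]=[CH2:1]>>C=CC[N:3]1[CH2:7][C@H:6](CC=C)[CH2:1][O:2]1`. The step drawn here, read from left to right, is a 1,3-dipolar cycloaddition of a nitrone to an alkene.

Take the nitrone `C=CC[N+:3](=[CH2:7])[O-:2]`. Its nitrogen N3 carries the formal plus charge and has three neighbours: the allyl group and the oxygen O2 through single bonds, and the methylene carbon C7 through a double bond. O2 carries the formal minus charge and has no other neighbour. C7 bears two hydrogens. The alkene `C=CC[CH:6]=[CH2:1]` has no charge and two carbon-carbon double bonds, kept apart by one methylene group. The reacting one is C6-C1: C6 bears one hydrogen and the allyl group, and C1 is a methylene end with two hydrogens. The other double bond, at the end of that allyl group, is drawn unchanged in the product, and so is the double bond of the allyl group on N3.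

Two bonds form: C7-C6 joins the methylene carbon of the nitrone to the substituted alkene carbon, and O2-C1 joins the oxygen to the methylene end of the alkene. C7-N3 drops to a single bond, and C6-C1 drops to a single bond. N3-O2 is drawn single on both sides. The product `C=CC[C@@H:6]1[CH2:1][O:2][N:3](CC=C)[CH2:7]1` has a new five-membered ring of N3, C7, C6, C1 and O2, and it carries no formal charges. N3 keeps its allyl group, and C6, bearing its allyl group and one hydrogen, is now a stereocentre, drawn with one configuration.

Electronic energies in the gas phase, barriers from the separated molecules; both levels on geometries from B3LYP-D3(BJ)/def2-SVP. This step's barrier is 8.0 kcal/mol at B3LYP-D3(BJ)/def2-SVP and 12.5 kcal/mol at B3LYP-D3(BJ)/def2-TZVP: it moves by +4.5 kcal/mol. The 299 steps of its class computed alike show +5.5 kcal/mol in the median for that change, eight of ten between +4.3 kcal/mol and +6.6 kcal/mol: this step lies inside that span. Add the class's median to a barrier at B3LYP-D3(BJ)/def2-SVP: in eight of ten or more of these steps the sum lay within 1.2 kcal/mol of the barrier at B3LYP-D3(BJ)/def2-TZVP; on a next step of the class allow for as much. This step's own sum, 13.5 kcal/mol, misses its barrier at B3LYP-D3(BJ)/def2-TZVP by 1.0 kcal/mol: within the allowance.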